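Let us start with what stands on the board. The first partner, `[CH2-:4][N+:1]#[C:2]C`, is a chain of three reacting atoms: C4 is a methylene end with a formal negative charge, N1 in the middle bears the formal positive charge, and C2 at the other end bears a methyl group. The second partner, `C[C:3]1=[CH:8]C1`, is a three-membered ring with one double bond; C3 bears a methyl group and C8 bears a hydrogen. In the product `C[C:2]1=[N:1][CH2:4][C@H:8]2C[C@@:3]12C` the bonds C2-C3 and C4-C8 are new bonds, N1-C2 drops from a triple to a double bond, and C3-C8 drops to a single bond. A five-membered ring with a carbon-nitrogen double bond now shares an edge with the three-membered ring.

What would one say from the structures alone? The forecaster reasoned that the charged chain is a high-energy species with a small gap to the alkene, so that its additions should cost little to begin with. It reasoned that the double bond in the small ring is already distorted toward the shape needed on the way, so the climb should shrink further. The two methyl groups were expected to add only a small penalty. For the reaction energy the forecaster argued that two pi bonds would become two sigma bonds, that the charge separation would be quenched, and that the small ring should relax on losing its double bond. A very large release of energy was expected.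

Now we need energies, and we fix our convention: unless something else is named, an energy here is an electronic energy at ωB97M-V/def2-TZVP on geometries from B3LYP-D3(BJ)/def2-SVP in the gas phase, and a barrier is counted from the separated molecules. For the climb to the saddle point we then write a barrier of 3.8 kcal/mol in electronic energy above the separated molecules at ωB97M-V/def2-TZVP//B3LYP-D3(BJ)/def2-SVP in the gas phase. The blind forecast of 5.0 kcal/mol for the barrier in electronic energy above the separated molecules at ωB97M-V/def2-TZVP//B3LYP-D3(BJ)/def2-SVP in the gas phase was 1.2 kcal/mol too high, which counts as a hit. On the other side of the saddle point, the calculation arrives at a reaction energy in electronic energy between the separate, relaxed molecules of the two sides at ωB97M-V/def2-TZVP//B3LYP-D3(BJ)/def2-SVP in the gas phase that comes to -102.6 kcal/mol. As for that energy, the blind forecast of -82.0 kcal/mol for the reaction energy in electronic energy between the separate, relaxed molecules of the two sides at ωB97M-V/def2-TZVP//B3LYP-D3(BJ)/def2-SVP in the gas phase was 20.6 kcal/mol too high.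

Now, from where do we count? The two partners form a complex on their way in, and from that starting point the same saddle point shows a barrier of 7.5 kcal/mol in electronic energy above the complex of the two partners at ωB97M-V/def2-TZVP//B3LYP-D3(BJ)/def2-SVP in the gas phase. At the level of the geometries themselves, counted from the complex of the two partners the barrier in electronic energy at B3LYP-D3(BJ)/def2-SVP in the gas phase is 5.0 kcal/mol higher than counted from the separated molecules. The depth of the complex is no sharp number here: in a double-zeta basis close partners borrow each other's basis functions, and that lowers both the complex and the transition state by a few kcal/mol against the separated molecules.

Next we keep the geometries and change the level: keeping the structures of the saddle point and of the minima on both sides as B3LYP-D3(BJ)/def2-SVP gave them, the barrier in electronic energy above the separated molecules in the gas phase is 1.2 kcal/mol at B3LYP-D3(BJ)/def2-SVP, 2.9 kcal/mol at M06-2X/6-311+G(d,p), 3.9 kcal/mol at M06-2X/def2-TZVP, 4.0 kcal/mol at ωB97X-D/6-311+G(d,p) and 3.8 kcal/mol at ωB97M-V/def2-TZVP.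

The medium comes at the end. For the weakly polar case, going from the gas phase to the SMD (solvation model based on density) continuum model of toluene at B3LYP-D3(BJ)/def2-SVP, in electronic energy, raises the barrier, counted from the separated molecules, by 1.7 kcal/mol. For the polar one, going from the gas phase to the SMD (solvation model based on density) continuum model of acetonitrile at B3LYP-D3(BJ)/def2-SVP, in electronic energy, raises the barrier, counted from the separated molecules, by 1.8 kcal/mol.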